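Question: for the cycloaddition `C/[N+:1]([CH2-:8])=[CH:7]\C#N.CO[CH:3]=[CH2:5]>>CO[C@H:3]1[C@@H:7](C#N)[N:1](C)[CH2:8][CH2:5]1`, how far does the computed barrier differ from one level of theory to the next when the structures are kept as they are?

Answer. Two new bonds have to be made: C7-C3 forms and C8-C5 forms. Nothing is broken outright. The carbon-carbon double bond C3-C5 of the alkene drops to a single bond in the product, and so does the double bond N1-C7. The first reactant, `[CH2-:8]/[N+:1](C)=[CH:7]/C#N`, carries a formal positive charge on N1 and a formal negative charge on the methylene carbon C8, while C7 bears the cyano group. The second reactant, `[CH2:5]=[CH:3]OC`, has its methoxy group on C3 and an unsubstituted methylene end at C5. C7 and C8 are both joined to N1, and C3 is joined to C5, so the two new bonds close a ring of five atoms, the ring of the product `CO[C@@H]1CCN(C)[C@@H]1C#N`. In that product the methoxy carbon and the cyano carbon are neighbours. The saddle point has the endo shape.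

The saddle point and the minima on both sides were optimised at B3LYP-D3(BJ)/def2-SVP in the gas phase; each other level enters as a single point on those structures. On the convention for the energies: barriers are counted from the separated molecules; unless something else is named they are given in electronic energy, in the gas phase, at B3LYP-D3(BJ)/def2-SVP.

What does each change of level do to the barrier, and how high is the barrier at each level? What is the reaction energy at each?

The shifts are taken in the order of the names. With the triple-zeta basis sets, in electronic energy in the gas phase, the change from B3LYP-D3(BJ)/def2-SVP to M06-2X/def2-TZVP//B3LYP-D3(BJ)/def2-SVP raises the barrier, counted from the separated molecules, by 4.5 kcal/mol. Next, in electronic energy in the gas phase, the change from B3LYP-D3(BJ)/def2-SVP to PBE0-D3(BJ)/def2-TZVP//B3LYP-D3(BJ)/def2-SVP raises the barrier, counted from the separated molecules, by 1.6 kcal/mol. With the basis set of the optimisation kept, in electronic energy in the gas phase, the change from B3LYP-D3(BJ)/def2-SVP to ωB97X-D/def2-SVP//B3LYP-D3(BJ)/def2-SVP raises the barrier, counted from the separated molecules, by 1.8 kcal/mol.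

Now the barriers themselves: keeping the structures of the saddle point and of the minima on both sides as B3LYP-D3(BJ)/def2-SVP gave them, the barrier in electronic energy above the separated molecules in the gas phase is 1.0 kcal/mol at B3LYP-D3(BJ)/def2-SVP, 5.5 kcal/mol at M06-2X/def2-TZVP, 2.6 kcal/mol at PBE0-D3(BJ)/def2-TZVP and 2.8 kcal/mol at ωB97X-D/def2-SVP.

The reaction energies stand apart from the barriers. The level of the optimisation yields a reaction energy in electronic energy between the separate, relaxed molecules of the two sides at B3LYP-D3(BJ)/def2-SVP in the gas phase that comes to -53.4 kcal/mol. The single points then give a reaction energy in electronic energy between the separate, relaxed molecules of the two sides at M06-2X/def2-TZVP//B3LYP-D3(BJ)/def2-SVP in the gas phase that comes to -56.4 kcal/mol. After it comes a reaction energy in electronic energy between the separate, relaxed molecules of the two sides at PBE0-D3(BJ)/def2-TZVP//B3LYP-D3(BJ)/def2-SVP in the gas phase that comes to -58.0 kcal/mol. The remaining single point has a reaction energy in electronic energy between the separate, relaxed molecules of the two sides at ωB97X-D/def2-SVP//B3LYP-D3(BJ)/def2-SVP in the gas phase that comes to -64.0 kcal/mol.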